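`CC[C:8]#[N+:5][CH2-:4].C[C:6]#[C:7]C(F)(F)F`

Let us begin with what stands on the board. In the left-hand partner, C8 carries an ethyl group and is triple-bonded to N5, and N5 links it to the methylene end C4. N5 bears the formal positive charge and C4 the formal negative one. In the alkyne, C6 carries a methyl group and C7 a trifluoromethyl group. The reaction as drawn is `CC[C:8]#[N+:5][CH2-:4].C[C:6]#[C:7]C(F)(F)F>>CC[C:8]1=[N:5][CH2:4][C:7](C(F)(F)F)=[C:6]1C`. C8-C6 forms and C4-C7 forms. The drawn product is a five-membered ring holding one nitrogen.

As drawn, from left to right, this step is a 1,3-dipolar cycloaddition of a nitrile ylide to an alkyne.

Now, we want to quote a barrier for this step, and one saddle point offers us several numbers. How high does it stand above the complex? What becomes of that height when we pass from bare electronic energy to the thermal quantities? And what do other levels of theory make of the very same structures?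

We fix our convention before going further: here the level is ωB97M-V/def2-TZVP//B3LYP-D3(BJ)/def2-SVP in the gas phase, energies are told in electronic energy and a barrier is measured from the complex of the two partners, save where something else is named. For our step the calculation finds a barrier that comes to 7.7 kcal/mol in electronic energy above the complex of the two partners at ωB97M-V/def2-TZVP//B3LYP-D3(BJ)/def2-SVP in the gas phase.

Let us walk through the kinds of energy, starting from that bare electronic value. With the zero-point vibrations included, we arrive at a barrier that comes to 8.1 kcal/mol in electronic energy with zero-point energy above the complex of the two partners at ωB97M-V/def2-TZVP//B3LYP-D3(BJ)/def2-SVP in the gas phase. At B3LYP-D3(BJ)/def2-SVP in the gas phase, electronic energy with zero-point energy in place of electronic energy moves the barrier, counted from the complex of the two partners, by 0.4 kcal/mol: the two values count as about the same. Next on the board we write a barrier that comes to 7.1 kcal/mol in enthalpy above the complex of the two partners at ωB97M-V/def2-TZVP//B3LYP-D3(BJ)/def2-SVP in the gas phase. At B3LYP-D3(BJ)/def2-SVP in the gas phase, enthalpy in place of electronic energy moves the barrier, counted from the complex of the two partners, by 0.6 kcal/mol: the two values count as about the same.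

The free energy of activation is the free-energy difference between the transition state and the starting minimum, the quantity that enters the rate constant of the step.

For our saddle point the harmonic treatment yields a barrier that comes to 11.2 kcal/mol in free energy (harmonic, 1 atm) above the complex of the two partners at ωB97M-V/def2-TZVP//B3LYP-D3(BJ)/def2-SVP in the gas phase. At B3LYP-D3(BJ)/def2-SVP in the gas phase, free energy (harmonic, 1 atm) in place of electronic energy raises the barrier, counted from the complex of the two partners, by 3.5 kcal/mol. Now we turn to the low modes, where the calculation offers a barrier that comes to 9.7 kcal/mol in free energy (low modes after Grimme, 1 atm) above the complex of the two partners at ωB97M-V/def2-TZVP//B3LYP-D3(BJ)/def2-SVP in the gas phase. At B3LYP-D3(BJ)/def2-SVP in the gas phase, free energy (low modes after Grimme, 1 atm) in place of electronic energy raises the barrier, counted from the complex of the two partners, by 2.0 kcal/mol. The standard state is our last switch. The harmonic treatment then yields a barrier that comes to 11.2 kcal/mol in free energy (harmonic, 1 M) above the complex of the two partners at ωB97M-V/def2-TZVP//B3LYP-D3(BJ)/def2-SVP in the gas phase. With the low modes treated as before, we write a barrier that comes to 9.7 kcal/mol in free energy (low modes after Grimme, 1 M) above the complex of the two partners at ωB97M-V/def2-TZVP//B3LYP-D3(BJ)/def2-SVP in the gas phase.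

Let us hold the structures still and vary the method. Keeping the structures of the saddle point and of the minima on both sides as B3LYP-D3(BJ)/def2-SVP gave them, the barrier in electronic energy above the complex of the two partners in the gas phase is 6.5 kcal/mol at B3LYP-D3(BJ)/def2-SVP, 5.7 kcal/mol at B3LYP-D3(BJ)/6-31G(d), 6.7 kcal/mol at B3LYP-D3(BJ)/def2-TZVP, 8.1 kcal/mol at ωB97X-D/def2-SVP and 7.7 kcal/mol at ωB97M-V/def2-TZVP. We stay for a moment with the functional of the geometry and vary the basis set. With B3LYP-D3(BJ)/def2-SVP as the reference, B3LYP-D3(BJ)/6-31G(d)//B3LYP-D3(BJ)/def2-SVP moves the barrier, counted from the complex of the two partners, by no more than 0.8 kcal/mol, in electronic energy in the gas phase: the two values count as about the same. With B3LYP-D3(BJ)/def2-SVP as the reference, B3LYP-D3(BJ)/def2-TZVP//B3LYP-D3(BJ)/def2-SVP moves the barrier, counted from the complex of the two partners, by no more than 0.2 kcal/mol, in electronic energy in the gas phase: the two values count as about the same. Then we vary the functional as well. With B3LYP-D3(BJ)/def2-SVP as the reference, ωB97X-D/def2-SVP//B3LYP-D3(BJ)/def2-SVP gives a barrier, counted from the complex of the two partners, that is 1.6 kcal/mol higher, in electronic energy in the gas phase.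

Where does the step lead? It ends at the ring `CCC1=NCC(C(F)(F)F)=C1C`. The path has a reaction energy that comes to -91.1 kcal/mol in electronic energy between the minima at the two ends of the path at B3LYP-D3(BJ)/def2-SVP in the gas phase. The ring closure shows a reaction energy that comes to -95.9 kcal/mol in electronic energy between the minima at the two ends of the path at ωB97M-V/def2-TZVP//B3LYP-D3(BJ)/def2-SVP in the gas phase.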